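`CS[C:5](=[S:9])[O:1][CH2:7]/[CH:8]=[CH:3]/C(C)C`

Start with the ring of atoms in which the bonds change, and count along it with me: S9, C5, O1, C7, C8, C3. At the transition state these reacting atoms form a ring of six atoms, and its shape is a boat. Here is the step as drawn: `CS[C:5](=[S:9])[O:1][CH2:7]/[CH:8]=[CH:3]/C(C)C>>CS[C:5]([S:9][C@H:3](C(C)C)[CH:8]=[CH2:7])=[O:1]`. As drawn, from left to right, this step is a [3,3] rearrangement of an O-allylic thiono compound to the S-allylic thiolo compound, drawn as one step.

What do you see on the left? C5 carries a methylthio group, is double-bonded to S9 and is single-bonded to O1. O1 is joined to the methylene carbon C7, C7 is joined to C8, and C8 is double-bonded to C3, which bears the isopropyl group. And on the right? S9 is joined to C3, C3 still bears the isopropyl group, C8 is double-bonded to C7, and O1 is double-bonded to C5.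

What has to change, then? S9-C3 forms and O1-C7 breaks. C5-O1 rises to a double bond and S9-C5 drops to a single bond. On the carbon side, C7-C8 rises to a double bond and C8-C3 drops to a single bond. What you cannot read off the drawing is how these changes run along the path. Let us walk it from the reactant end.

For all that comes, here the level is B3LYP-D3(BJ)/def2-SVP in the gas phase, energies are told in electronic energy and a barrier is measured from the minimum at the reactant end of the path, save where something else is named. Likewise, bond orders are Wiberg bond orders in the IAO basis and charges are IAO charges. The path runs in one stage.

Put your eye on S9 and C3, and on O1 and C7: in the calculation, the point at 25% of the stretch of the path in which the bonds change has an electronic energy at B3LYP-D3(BJ)/def2-SVP in the gas phase of 23.5 kcal/mol above the minimum at the reactant end of the path, with 2.72 Å for S9-C3 (bond order 0.17), 1.85 Å for O1-C7 (0.51).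

Where does the transition state lie? The transition state comes at 35% of the stretch of the path in which the bonds change. How far have the two bonds changed at that saddle point? At the transition state the two forming and breaking bonds stand, on average, at 45% of their change in bond order; under 40% counts as early and over 60% as late, so it is central; the per cent of the stretch measures something else, the place on the way.

How high is the climb? The calculation gives a 24.4 kcal/mol barrier in electronic energy above the minimum at the reactant end of the path at B3LYP-D3(BJ)/def2-SVP in the gas phase. Beside it stands a 30.0 kcal/mol barrier in electronic energy above the minimum at the reactant end of the path at ωB97M-V/def2-TZVP//B3LYP-D3(BJ)/def2-SVP in the gas phase.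

Do the two bonds change together, or one after the other? Along the path S9-C3 lags behind O1-C7. In figures, O1-C7 has made half of its change by 29% of the stretch of the path in which the bonds change, while S9-C3 has made half of its change by 51% of that stretch.

Now look again at S9-C3 and O1-C7: the point at 74% of the stretch of the path in which the bonds change has an electronic energy at B3LYP-D3(BJ)/def2-SVP in the gas phase of 15.9 kcal/mol above the minimum at the reactant end of the path, with 2.28 Å for S9-C3 (bond order 0.69), 2.42 Å for O1-C7 (0.06). The path goes on beyond the point at 74% of that stretch: the energy there is still 24.7 kcal/mol above the minimum at the product end of the path. The calculation finds a reaction energy that comes to -8.8 kcal/mol in electronic energy between the minima at the two ends of the path at B3LYP-D3(BJ)/def2-SVP in the gas phase.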